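Where on its path does the saddle point of this step lie, and how does the step stand among others of its kind?

Let us begin at the reactant end of the path, before any bond has started to change, with two molecules that are not yet joined to each other. The whole step is drawn as `[CH:1]#[N+:8][S-:6].[CH2:9]=[O:2]>>[CH:1]1=[N:8][S:6][CH2:9][O:2]1`. The step drawn here, read from left to right, is a 1,3-dipolar cycloaddition of a nitrile sulfide to a carbonyl group.

Take the left-hand molecule, `[CH:1]#[N+:8][S-:6]`. Its three atoms other than hydrogen form an open chain: C1, N8, S6. C1 is joined to N8 by a triple bond as drawn and carries one hydrogen. N8 bears the formal positive charge and has two neighbours, C1 and S6. S6 bears the formal negative charge and stands at the end of the chain, with N8 as its sole neighbour.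

The partner, `[CH2:9]=[O:2]`, is formaldehyde. C9 carries two hydrogens and is joined to O2 by a double bond, and O2 has no other neighbour. Hydrogen is the sole substituent on C1 and on C9. This step bears no alkyl group, no aryl group and no heteroatom substituent at the reacting atoms or next to them.

Now follow the atoms across the arrow. Two bonds form. C1-O2 is a new bond, joining the carbon end of the chain to the carbonyl oxygen. S6-C9 is a new bond as well, joining the sulfur end of the chain to the carbonyl carbon. O2-C9 drops to a single bond. C1-N8 is drawn triple on the left and double on the right.

The product, `[CH:1]1=[N:8][S:6][CH2:9][O:2]1`, is a five-membered ring, with its atoms running C1, N8, S6, C9, O2 and back to C1. All the atoms of both partners stand in it, and the drawn product carries no formal charge. O2 now links the two carbons, C1 and C9.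

Read the change atom by atom. C1 goes from two neighbours to three, and C9 from three neighbours to four. S6 and O2 each go from one neighbour to two. N8 has the same two neighbours, C1 and S6, on both sides of the arrow.

How far a bond has come means the share that it has made of its change in Wiberg bond order between the path's two ends; energies are electronic, at B3LYP-D3(BJ)/def2-SVP, in the gas phase, counted from the complex of the two partners. The barrier comes to 8.0 kcal/mol, the reaction energy to -32.4 kcal/mol. At the saddle point C1-O2 measures 1.98 Å (bond order 0.30) and S6-C9 measures 2.59 Å (bond order 0.37). On the mean the two forming bonds have come 31% of their way at the saddle point; the 56 steps of its class computed alike show a median of 32%, eight of ten between 29% and 34%: this step lies inside that span. Cut in two at their median reaction energy, -23.5 kcal/mol, these steps stand so: the more downhill half has its saddle points at a median of 31%, the other half at 32%: within a point of each other: in this class the two halves do not part; this step is of the more downhill half. Its class beside two others computed alike, in the order of their median reaction energies; each gives that median and the median of how far the bonds have come at the saddle points: a 1,3-dipolar cycloaddition of a nitrile oxide to a nitrile, 59 steps: -52.5 kcal/mol, 21%; this step's class, 56 steps: -23.5 kcal/mol, 32%; a ring opening of an aziridine to an azomethine ylide, 51 steps: -1.2 kcal/mol, 58%. In this step's class the bonds have come within 3 points of the class's median in eight of ten or more of the steps: so much to allow for on a next step of the class. On the same geometries the more reliable ωB97M-V/def2-TZVP puts this step's reaction energy about 7 kcal/mol lower than B3LYP-D3(BJ)/def2-SVP does, which would make it about -39 kcal/mol. At ωB97M-V/def2-TZVP the median reaction energy for this step's class would be about -36 kcal/mol in place of -23.5 kcal/mol. At ωB97M-V/def2-TZVP the median reaction energy for the ring opening of an aziridine to an azomethine ylide would be about +7 kcal/mol in place of -1.2 kcal/mol, so over half of the steps counted for it are uphill, not downhill.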